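`CC/[N:8]=[CH:1]/[CH:3]=[CH:2]\[CH3:6]`

Start from the drawing: an ethyl group sits on N8, and the other reacting atom, C6, is a methyl carbon bonded to C2. The step as drawn: `CC/[N:8]=[CH:1]/[CH:3]=[CH:2]\[CH3:6]>>CC[NH:8]/[CH:1]=[CH:3]\[CH:2]=[CH2:6]`. The step drawn here, read from left to right, is a [1,5] sigmatropic shift of hydrogen from a methyl group, cis to the imine carbon and facing the lone pair of nitrogen, to the nitrogen of a 1-azadiene, giving a dienamine. On the left stands `[CH3:6]/[CH:2]=[CH:3]\[CH:1]=[N:8]\CC`, an open-chain imine: N8 is doubly bonded to C1, C1 is singly bonded to C3, C3 is doubly bonded to C2. C1, C3 and C2 each bear one hydrogen. On the right stands `[CH2:6]=[CH:2]/[CH:3]=[CH:1]\[NH:8]CC`, the dienamine, where N8 bears the former H6 beside its ethyl group and C1. H6 passes from C6 to N8: H6-N8 is the new bond, H6-C6 is gone. C1-N8 drops to a single bond and C3-C1 rises to a double bond. C2-C3 drops to a single bond and C6-C2 rises to a double bond, leaving C6 as a methylene end. Reaction energies are differences between the reactant and the product, each at its lowest located minimum; the two levels differ in how the energy is computed, not in the structures: the geometries are those of B3LYP-D3(BJ)/def2-SVP; the comparison is of electronic energies in the gas phase. From M06-2X/def2-TZVP to ωB97M-V/def2-TZVP this step's reaction energy goes from 0.5 kcal/mol to 2.1 kcal/mol, a shift of +1.6 kcal/mol. For this class (193 counted steps), the same change of level shifts the reaction energy by +1.1 kcal/mol in the median, by +0.6 kcal/mol to +1.5 kcal/mol in eight of ten; this step is among those counted and lies over that span. With a further step of this class in hand, the class's rule gives that step's reaction energy at ωB97M-V/def2-TZVP as the one at M06-2X/def2-TZVP plus 1.1 kcal/mol; 0.5 kcal/mol is the margin, that span's farthest reach from its median; such a margin covers the move from one level to the other and says nothing of the error left at the second. Worked on this step, 0.5 kcal/mol plus 1.1 kcal/mol makes 1.6 kcal/mol, against 2.1 kcal/mol at ωB97M-V/def2-TZVP; the two values lie 0.5 kcal/mol apart, inside the margin; without the median shift the two values lie 1.6 kcal/mol apart; since the margin is the span's longer side, a step beyond the end nearer the median can still lie inside it.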